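Look at the drawn reactant, `[CH2:8]=[CH:5][CH2:12][O:6][c:1]1[cH:2][cH:3][c:10](-c2ccc(Cl)cc2)[cH:9][cH:7]1`. An allyl group hangs on O6 through its methylene end, C12, and O6 sits on the ring carbon C1. Next door is C2, which carries a hydrogen. Opposite C1, on C10, stands the chlorophenyl group.

What does the step do? Compare the product, `[CH2:12]=[CH:5][CH2:8][C@H:2]1[CH:3]=[C:10](c2ccc(Cl)cc2)[CH:9]=[CH:7][C:1]1=[O:6]`. O6-C12 breaks and C2-C8 forms, so the allyl group has passed from the oxygen to the neighbouring ring carbon and now hangs on by its other end. C1-O6 rises to a double bond, and C2-C1 drops to a single bond. In the chain, C12-C5 rises to a double bond and C5-C8 drops to a single bond. In the ring, C2-C3 drops to a single bond, while C3-C10 and C9-C7 rise to double bonds.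

The saddle point and the minima on both sides were optimised at B3LYP-D3(BJ)/def2-SVP, and every other level here is a single point on those geometries. At the saddle point, six of the labelled atoms form a ring, a chair, and a bond that changes lies outside it.

How high is the barrier, and how far does the number differ from level to level? Energies are given in electronic energy at B3LYP-D3(BJ)/def2-SVP in the gas phase, unless something else is named, and a barrier is counted from the reactant at its lowest located minimum. The calculation gives a 34.6 kcal/mol barrier in electronic energy above the reactant at its lowest located minimum at B3LYP-D3(BJ)/def2-SVP in the gas phase. The first single point yields a 42.2 kcal/mol barrier in electronic energy above the reactant at its lowest located minimum at M06-2X/6-31G(d)//B3LYP-D3(BJ)/def2-SVP in the gas phase. Keep that method, change the basis set, and you have a 42.0 kcal/mol barrier in electronic energy above the reactant at its lowest located minimum at M06-2X/def2-TZVP//B3LYP-D3(BJ)/def2-SVP in the gas phase. The last level brings a 39.1 kcal/mol barrier in electronic energy above the reactant at its lowest located minimum at ωB97X-D/6-311+G(d,p)//B3LYP-D3(BJ)/def2-SVP in the gas phase.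

And what about the two ends of the step? The geometry's own level has a reaction energy in electronic energy between the separate, relaxed molecules of the two sides at B3LYP-D3(BJ)/def2-SVP in the gas phase that comes to 11.4 kcal/mol. The first single point yields a reaction energy in electronic energy between the separate, relaxed molecules of the two sides at M06-2X/6-31G(d)//B3LYP-D3(BJ)/def2-SVP in the gas phase that comes to 13.2 kcal/mol. With the other basis set, you have a reaction energy in electronic energy between the separate, relaxed molecules of the two sides at M06-2X/def2-TZVP//B3LYP-D3(BJ)/def2-SVP in the gas phase that comes to 13.4 kcal/mol. The last level brings a reaction energy in electronic energy between the separate, relaxed molecules of the two sides at ωB97X-D/6-311+G(d,p)//B3LYP-D3(BJ)/def2-SVP in the gas phase that comes to 7.7 kcal/mol.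

So how far does each barrier stand from that of the geometry's own level? In electronic energy in the gas phase, the change from B3LYP-D3(BJ)/def2-SVP to M06-2X/6-31G(d)//B3LYP-D3(BJ)/def2-SVP raises the barrier, counted from the reactant at its lowest located minimum, by 7.6 kcal/mol. With the other basis set, in electronic energy in the gas phase, the change from B3LYP-D3(BJ)/def2-SVP to M06-2X/def2-TZVP//B3LYP-D3(BJ)/def2-SVP raises the barrier, counted from the reactant at its lowest located minimum, by 7.4 kcal/mol. And for the last level, in electronic energy in the gas phase, the change from B3LYP-D3(BJ)/def2-SVP to ωB97X-D/6-311+G(d,p)//B3LYP-D3(BJ)/def2-SVP raises the barrier, counted from the reactant at its lowest located minimum, by 4.5 kcal/mol.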